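`Cc1c[n:7][c:1]([N:2]=[N+:4]=[N-:5])cn1`

Start with the ring. It is a six-membered ring with two nitrogens across from each other, a methyl group on one carbon and an azide group on another. The azide sits on C1 through N2, and its chain runs on through N4 to the end nitrogen N5. The ring nitrogen N7 is bonded directly to C1, so the azide stands right beside a ring nitrogen. The methyl group sits on a ring carbon separated from N7 by one further ring carbon, and it is bonded to none of the atoms labelled here.

The reaction as drawn is `Cc1c[n:7][c:1]([N:2]=[N+:4]=[N-:5])cn1>>Cc1c[n:7]2[c:1](cn1)[n:2][n:4][n:5]2`.

As drawn, from left to right, this step is an azide-tetrazole ring closure.

Now read the two sides against each other. The two sides hold the same atoms, and the drawing shows one new bond, N7-N5, which ties the end of the azide chain back to the ring nitrogen. C1 keeps its bonds to N2 and N7 on both sides, and N2 stays bonded to N4. On the left, N5 has N4 as its one neighbour; on the right, it is bonded to both N4 and N7. The charges drawn on N4 and N5 in the azide are gone on the right. The product has a five-membered ring fused to the six-membered ring, and the methyl group stays in place.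

To follow this along the path, the energies need a footing: what follows is electronic energy at B3LYP-D3(BJ)/def2-SVP in the gas phase wherever nothing else is named, with each barrier counted from the minimum at the reactant end of the path. The bonds need one too: by bond order is meant the Wiberg bond order in the IAO basis, by charge the IAO charge.

The bond to watch is N7-N5. At 1% of the stretch of the path in which the bonds change the electronic energy at B3LYP-D3(BJ)/def2-SVP in the gas phase is 14.1 kcal/mol above the minimum at the reactant end of the path, with N7-N5 at 2.45 Å (bond order 0.09).

Where does the transition state lie? The transition state lies at 51% of the stretch of the path in which the bonds change.

How high is that point? The calculation gives a barrier of 21.6 kcal/mol in electronic energy above the minimum at the reactant end of the path at B3LYP-D3(BJ)/def2-SVP in the gas phase, next to a barrier of 20.9 kcal/mol in electronic energy above the minimum at the reactant end of the path at ωB97M-V/def2-TZVP//B3LYP-D3(BJ)/def2-SVP in the gas phase.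

How far has the bond change come there? Judged by how far the bond change has come at the transition state, 38% (under 40% early, over 60% late), the transition state is early; the per cent of the stretch says where it lies on the way, which is another measure.

Where does the new bond between the azide end and the ring nitrogen reach the middle of its change? N7-N5 reaches half of its change at 61% of the stretch of the path in which the bonds change.

Look again at N7 and N5. At 76% of the stretch of the path in which the bonds change the electronic energy at B3LYP-D3(BJ)/def2-SVP in the gas phase is 17.1 kcal/mol above the minimum at the reactant end of the path, with N7-N5 at 1.66 Å (bond order 0.84). At 76% of that stretch the path is not yet at its end: the energy there lies 14.5 kcal/mol above the minimum at the product end of the path. The calculation gives a 2.6 kcal/mol reaction energy in electronic energy between the minima at the two ends of the path at B3LYP-D3(BJ)/def2-SVP in the gas phase. On the same geometries the more reliable ωB97M-V/def2-TZVP gives this step a reaction energy of -3.5 kcal/mol. In electronic energy the step is therefore downhill, not uphill.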